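`C/[CH:4]=[N+:1](/C)[O-:5].CCC[C:7]#[N:8]>>CCC[C:7]1=[N:8][C@@H:4](C)[N:1](C)[O:5]1`

`C=C/[CH:4]=[N+:1](/C)[O-:5].CCC[C:7]#[N:8]>>C=C[C@@H:4]1[N:1](C)[O:5][C:7](CCC)=[N:8]1`

Each of the two reactions drawn here, read from left to right, is a 1,3-dipolar cycloaddition of a nitrone to a cyano group.

A single group separates the two structures: C4 carries a methyl group in the methyl member and a vinyl group in the vinyl member. Everything else in the drawings is alike, apart from the products' handedness at C4, which is arbitrary, as each reaction gives both enantiomers. Each nitrone has C4 doubly bonded to N1; N1 also holds a methyl group and O5, with a positive formal charge on N1 and a negative one on O5. C4 keeps one hydrogen. The partner in both reactions is butanenitrile, whose cyano group is C7 triply bonded to N8, with a propyl chain on C7. In both members two bonds form, C4-N8 and O5-C7, and no bond is drawn as breaking. C4-N1 drops to a single bond, and N8-C7 is triple in the reactant and double in the product. The formal charges on N1 and O5 are gone in the product. C4 gains a bond, so the changed group sits directly on a reacting atom. Each product is a neutral ring of five atoms, C4, N1, O5, C7 and N8, with the methyl group on N1, the propyl chain on C7, and the methyl or vinyl group on C4, now a stereocentre. The carbon-carbon double bond of the vinyl group stands unchanged in the vinyl member's product.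

Each structure is the one optimised in the gas phase, and the solvent model is laid on it by a single point; at 1.0 kcal/mol or less a gap counts as too close to call; either member's barrier starts from the separated molecules; the numbers compared are electronic energies at B3LYP-D3(BJ)/def2-SVP.

In the gas phase the calculation gives 10.0 kcal/mol for the methyl member and 14.3 kcal/mol for the vinyl member: the two lie 4.3 kcal/mol apart, and the methyl member has the lower barrier.

In a conductor-like polarizable continuum model of acetonitrile, the methyl member has a barrier of 15.8 kcal/mol and the vinyl member one of 19.0 kcal/mol, a gap of 3.2 kcal/mol with the methyl member as the lower.

With the change of medium the methyl member's barrier moves by +5.8 kcal/mol and the vinyl member's by +4.7 kcal/mol; with its sign, as the vinyl member's barrier less the methyl member's, the gap reads +4.3 kcal/mol and then +3.2 kcal/mol: a move of 1.1 kcal/mol.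

Across 36 counted pairs of 31 reactions in this class, a gap moves by 1.1 kcal/mol in the median where a barrier moves by 4.1 kcal/mol (sizes alone), and by 2.8 kcal/mol or less in eight pairs of ten; of the 26 pairs whose gap is called in the gas phase, the order is kept in the conductor-like model of acetonitrile by 23, turned round by none and too close to call for 3; this pair is among those counted.

When a further pair of the class is taken up, carry the gap over from the gas phase to the conductor-like model of acetonitrile unchanged and allow 2.8 kcal/mol, which covers eight cases of ten; against a gap's 1.1 kcal/mol, a barrier's own median move is 4.1 kcal/mol: twice as much or more; these numbers leave aside how near the continuum model comes to the truth.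

This pair's gap moves by 1.1 kcal/mol, within the 2.8 kcal/mol that eight of ten keep; the order of the two holds, with the methyl member the lower in the gas phase as in the conductor-like model of acetonitrile.

How often such an estimate holds was counted on some computed cases of the class; for further cases it may hold less often.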